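We want the bonds that have to be broken and made, so let us put the step on the board: `CC(C)C[C@@:7]1(C)[CH:9]=[CH:8][O:5]1>>CC(C)C/[C:7](C)=[CH:9]/[CH:8]=[O:5]`. O5-C7 breaks. C9-C7 rises to a double bond, O5-C8 rises to a double bond, and C8-C9 drops to a single bond. Those are the four changes, and every one of them lies in the same ring.

Let us read the left side atom by atom. The reactant holds a four-membered ring. C7 carries a methyl group and an isobutyl group, and it is bonded to O5 and to C9. C9 is joined to C8 by a double bond, and C8 is bonded to O5, so the ring closes through O5. C8 and C9 each carry one hydrogen, on the left side and on the right side alike. On the right side the chain is open: C7 still carries its methyl group and its isobutyl group and is doubly bonded to C9, C9 is singly bonded to C8, and C8 is doubly bonded to O5, which makes an aldehyde end. O5 and C7 stay linked through C8 and C9 on the right side. Nothing is added and nothing leaves: the atoms on the left are the atoms on the right.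

The step drawn here, read from left to right, is a four-electron ring opening of a 2H-oxete.

Three things stay open on this board: the shape of the path, the place of the transition state on it, and the height of the barrier. Two conventions go up now. Energies are given in electronic energy at B3LYP-D3(BJ)/def2-SVP in the gas phase, unless something else is named, and a barrier is counted from the minimum at the reactant end of the path. The bond orders are of Wiberg's kind, in the IAO basis.

The bond to look at is O5-C7. 23% into the stretch of the path in which the bonds change, the electronic energy at B3LYP-D3(BJ)/def2-SVP in the gas phase stands at 13.7 kcal/mol above the minimum at the reactant end of the path; O5-C7 is 1.78 Å long (bond order 0.73).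

How many stages does the path have? The path has a single stage.

Where does the transition state lie? The transition state comes at 62% of the stretch of the path in which the bonds change. Judged by how far the bond changes have come, the transition state is central.

How high does it stand? The calculation gives a 21.7 kcal/mol barrier in electronic energy above the minimum at the reactant end of the path at B3LYP-D3(BJ)/def2-SVP in the gas phase. Beside it stands a 25.4 kcal/mol barrier in electronic energy above the minimum at the reactant end of the path at ωB97M-V/def2-TZVP//B3LYP-D3(BJ)/def2-SVP in the gas phase.

Where does O5-C7 reach the midpoint of its change? O5-C7 reaches half of its change at 58% of the stretch of the path in which the bonds change.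

We read O5-C7 once more. 100% into the stretch of the path in which the bonds change, the electronic energy at B3LYP-D3(BJ)/def2-SVP in the gas phase stands at 12.3 kcal/mol above the minimum at the reactant end of the path; O5-C7 is 2.33 Å long (bond order 0.12).

The point at 100% of that stretch is not the path's end: its energy stands 39.6 kcal/mol above the minimum at the product end of the path. The step as a whole has a reaction energy in electronic energy between the minima at the two ends of the path at B3LYP-D3(BJ)/def2-SVP in the gas phase that comes to -27.3 kcal/mol.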